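Here is the drawing I start from: `C/[CH:9]=[CH:6]\[CH2:2][O:1]/[CH:4]=[CH:8]/c1ccc(Br)cc1>>C[C@H:9]([CH:6]=[CH2:2])[C@H:8](c1ccc(Br)cc1)[CH:4]=[O:1]`. I look at the groups first. C8 carries a bromophenyl group. C9 carries a methyl group. C2 is a methylene next to O1. C4 sits between O1 and C8. C6 sits between C2 and C9. So the chain runs C9, C6, C2, O1, C4, C8.

Now the bonds. C8-C9 forms. O1-C2 breaks. C4-O1 rises to a double bond. C2-C6 rises to a double bond. C8-C4 drops to a single bond. C6-C9 drops to a single bond. The step drawn here, read from left to right, is a Claisen-type [3,3]-sigmatropic rearrangement of an allyl vinyl or allyl aryl ether, sulfide or amine. The reacting atoms form a ring of six atoms at the transition state, in a boat shape.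

What would one look for before any number? The forecaster reasoned that the bromophenyl group on C8 should lower the barrier somewhat. It thought that this group should also stabilise the reactant slightly by conjugation. The methyl group on C9 was thought to cost something as C9 approaches C8. A boat should suffer eclipsing along the bonds that form and break, and it should lie above the chair. For the balance of the step, the forecaster reasoned that the new carbon-oxygen double bond should be much stronger than the carbon-carbon double bond it replaces. It expected a strongly downhill step, tempered slightly by the lost aryl conjugation.

Now I fix the convention. Energies are given in electronic energy at ωB97M-V/def2-TZVP//B3LYP-D3(BJ)/def2-SVP in the gas phase and a barrier is counted from the reactant at its lowest located minimum, unless something else is named. How high is the saddle point? The calculation gives a barrier that comes to 36.1 kcal/mol in electronic energy above the reactant at its lowest located minimum at ωB97M-V/def2-TZVP//B3LYP-D3(BJ)/def2-SVP in the gas phase. The blind forecast of 32.0 kcal/mol for the barrier in electronic energy above the reactant at its lowest located minimum at ωB97M-V/def2-TZVP//B3LYP-D3(BJ)/def2-SVP in the gas phase turned out 4.1 kcal/mol too low.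

I check the zero next. The path has its own minimum on the reactant side, and I count from that one now. This zero yields a barrier that comes to 36.1 kcal/mol in electronic energy above the minimum at the reactant end of the path at ωB97M-V/def2-TZVP//B3LYP-D3(BJ)/def2-SVP in the gas phase.

I keep the geometries and change the level. The barrier in electronic energy above the reactant at its lowest located minimum in the gas phase, always with the saddle point and the minima on both sides as optimised at B3LYP-D3(BJ)/def2-SVP, comes to 29.4 kcal/mol at B3LYP-D3(BJ)/def2-SVP, 38.3 kcal/mol at M06-2X/6-31G(d), 33.4 kcal/mol at PBE0-D3(BJ)/def2-SVP, 37.4 kcal/mol at ωB97X-D/def2-SVP and 36.1 kcal/mol at ωB97M-V/def2-TZVP. I measure each shift against the geometry's own level. From B3LYP-D3(BJ)/def2-SVP to M06-2X/6-31G(d)//B3LYP-D3(BJ)/def2-SVP the barrier, counted from the reactant at its lowest located minimum, rises by 8.9 kcal/mol; both barriers are in electronic energy in the gas phase. I take the next one. From B3LYP-D3(BJ)/def2-SVP to ωB97X-D/def2-SVP//B3LYP-D3(BJ)/def2-SVP the barrier, counted from the reactant at its lowest located minimum, rises by 8.0 kcal/mol; both barriers are in electronic energy in the gas phase. One shift remains. From B3LYP-D3(BJ)/def2-SVP to PBE0-D3(BJ)/def2-SVP//B3LYP-D3(BJ)/def2-SVP the barrier, counted from the reactant at its lowest located minimum, rises by 4.0 kcal/mol; both barriers are in electronic energy in the gas phase.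

The continuum media come last. Going from the gas phase to a conductor-like polarizable continuum model of acetonitrile at B3LYP-D3(BJ)/def2-SVP, in electronic energy, lowers the barrier, counted from the reactant at its lowest located minimum, by 1.2 kcal/mol. I switch the model and keep the solvent. Going from the gas phase to the SMD (solvation model based on density) continuum model of acetonitrile at B3LYP-D3(BJ)/def2-SVP, in electronic energy, moves the barrier, counted from the reactant at its lowest located minimum, by 0.3 kcal/mol: the two values count as about the same. Now I change the solvent. Going from the gas phase to a conductor-like polarizable continuum model of toluene at B3LYP-D3(BJ)/def2-SVP, in electronic energy, moves the barrier, counted from the reactant at its lowest located minimum, by 0.6 kcal/mol: the two values count as about the same. I switch the model once again. Going from the gas phase to the SMD (solvation model based on density) continuum model of toluene at B3LYP-D3(BJ)/def2-SVP, in electronic energy, moves the barrier, counted from the reactant at its lowest located minimum, by 0.0 kcal/mol: the two values count as about the same.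

Where does the step lead? The path ends with a reaction energy of -13.4 kcal/mol in electronic energy between the minima at the two ends of the path at ωB97M-V/def2-TZVP//B3LYP-D3(BJ)/def2-SVP in the gas phase. The geometry's own level has a reaction energy of -9.3 kcal/mol in electronic energy between the minima at the two ends of the path at B3LYP-D3(BJ)/def2-SVP in the gas phase. The calculation also holds a reaction energy of -14.8 kcal/mol in electronic energy between the reactant and the product, each at its lowest located minimum at ωB97M-V/def2-TZVP//B3LYP-D3(BJ)/def2-SVP in the gas phase. As for where the step ends, the blind forecast of -16.0 kcal/mol for the reaction energy in electronic energy between the reactant and the product, each at its lowest located minimum at ωB97M-V/def2-TZVP//B3LYP-D3(BJ)/def2-SVP in the gas phase turned out 1.2 kcal/mol too low, which counts as a hit.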